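`C[CH2:9][CH2:6][NH:5][CH:1](N)NN`

Student: How far is the barrier of this step corrected, and what margin belongs on a further step of its class?

Tutor: Start from the ring of five reacting atoms at the saddle point, C1, H1, C9, C6 and N5, in this reaction: `C[CH2:9][CH2:6][NH:5][CH:1](N)NN>>NN[C:1](=[NH2+])[NH:5][CH2-:6].C[CH3:9]`.

A class here gathers steps in which the same bonds change; in this step a carbon-hydrogen bond forms, a carbon-carbon bond breaks, a carbon-hydrogen bond breaks and a carbon-nitrogen single bond becomes a double bond; its fellow members are steps that start from one molecule, from two public data sets, recomputed here.

The class takes in which changing bonds share an atom and leaves out all else in a structure; in size the members go up to 10 non-hydrogen atoms.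

The reactant, `C[CH2:9][CH2:6][NH:5][CH:1](N)NN`, is a single neutral open-chain molecule. Its carbon C1 bears four different groups: the hydrogen H1, an amino group, a hydrazinyl group and the nitrogen N5. N5 carries one hydrogen and a propyl chain, which is attached through C6. C9 is the middle carbon of that chain, and a methyl group stands at its far end. Two bonds break in this step and one forms. C6-C9 breaks, and the propyl chain parts at that point. C1-H1 breaks, and C9-H1 forms, so the hydrogen taken from C1 is the one that completes the new fragment at C9. That fragment is ethane, `C[CH3:9]`, in which C9 bears three hydrogens, the former H1 among them, and the methyl group. The other product, `[CH2-:6][NH:5][C:1](=[NH2+])NN`, carries two formal charges. C6 is a methylene end with a negative formal charge, and C1 bears a double bond to the former amino nitrogen, which has a positive formal charge.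

The two barriers told here count from the minimum at the reactant end of the path; in this class one molecule passes through the saddle point; all at B3LYP-D3(BJ)/def2-SVP, geometries and harmonic frequencies too, as an ideal gas at 298.15 K and 1 atm. Zero-point energy, thermal enthalpy and entropy all change on the way up; the first two changes, and minus the temperature times the third, make the electronic barrier a free energy of activation. A correction of -6.3 kcal/mol leads from this step's barrier of 80.7 kcal/mol in electronic energy to 74.4 kcal/mol in free energy. -0.6 kcal/mol is the entropy term by itself: translation and nearly all rotation of the single molecule carry through to the saddle point unchanged. Counted over 69 of the class's steps, the correction has a median of -6.3 kcal/mol; the middle four fifths reach from -7.3 kcal/mol to -4.1 kcal/mol; the step told here lies inside that range. For a further step of the class: its electronic barrier less 6.3 kcal/mol, margin 2.2 kcal/mol: enough in at least four of five counted steps. Here: 74.4 kcal/mol with the median correction, 74.4 kcal/mol by the calculation: 0.0 kcal/mol apart, inside the margin. On the same geometries the more reliable ωB97M-V/def2-TZVP gives this step an electronic barrier of 89.2 kcal/mol.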